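Question: how high is the barrier when `N#CC[N:5]=[N+:9]=[N-:8]` adds across the triple bond of `C[C:1]#[C:7]CC` to give `CCc1nnn(CC#N)c1C`, how long are the two forming bonds at the saddle point, and where along the way does that saddle point lie?

The forecaster could see the drawn structures, the list of bonds that change, the method and the medium; it could see no energy, no length and no bond order. What the drawings show is this. One reactant is a chain of three nitrogen atoms, N5, N9 and N8, with a cyanomethyl group on N5. The other is an internal alkyne in which C1 bears a methyl group and C7 an ethyl group. N5-C1 forms and N8-C7 forms, so a five-membered ring closes in the product. No bond is broken. For the names used from here on, partner A is `N#CC[N:5]=[N+:9]=[N-:8]`, which bears N5, N8 and N9, and partner B is `C[C:1]#[C:7]CC`, which bears C1 and C7.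

On the barrier, the forecaster reasoned that the alkyne has nothing on it to help the addition. Its two alkyl groups were thought to give only a weak push of electron density. The forecaster judged that the cyano group would help the three-nitrogen chain slightly, and it reasoned that this help would stay slight because a carbon atom lies between the cyano group and N5. The forecaster concluded that the barrier should be that of an unhelped internal alkyne.

On the geometry, the forecaster thought that the end nitrogen N8 would be the more reactive end of the chain. Its bond to C7 was therefore expected to be the shorter of the two at the saddle point. The bond from N5, which carries the substituent, was expected to be somewhat longer. The forecaster pictured both contacts as still beyond bonded values with the ring already shaped, and it concluded that the saddle point should count as central.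

Now the calculation, beginning with the geometry. The optimised saddle point has N5-C1 measuring 2.28 Å at the transition state. For this contact, the forecast of 2.25 Å for N5-C1 is 0.03 Å shorter than the calculated value and counts as a hit. At the other end of the chain stands N8-C7 measuring 2.14 Å. The forecast of 2.15 Å for N8-C7 is 0.01 Å longer than the calculated value and counts as a hit. Both bonds end alike, with N5-C1 measuring 1.37 Å at the product end of the path and N8-C7 measuring 1.37 Å.

How far the bonds have come is a matter of bond order; by bond order is meant the Wiberg bond order in the IAO basis, by charge the IAO charge, at B3LYP-D3(BJ)/def2-SVP. In these terms N5-C1 has covered 19% of the way to its product bond order at the transition state, and N8-C7 has covered 23% of the way to its product bond order. The bonds that already exist show N9-N8 with a bond order of 2.12 and C1-C7 with a bond order of 2.47. Concerning the place of the saddle point along the way, the blind forecast that the transition state would be central does not hold: the transition state is early.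

The energies remain, and a convention is needed: energies are given in electronic energy with zero-point energy at B3LYP-D3(BJ)/def2-TZVP//B3LYP-D3(BJ)/def2-SVP in the gas phase, unless something else is named, and a barrier is counted from the separated molecules. The ring closure ends at a reaction energy in electronic energy with zero-point energy between the separate, relaxed molecules of the two sides at B3LYP-D3(BJ)/def2-TZVP//B3LYP-D3(BJ)/def2-SVP in the gas phase that comes to -61.0 kcal/mol. The cost of reaching the saddle point can be split between the two molecules: the 19.4 kcal/mol of electronic energy to distort partner A, the 8.8 kcal/mol of electronic energy to distort partner B and the electronic interaction energy of -14.5 kcal/mol between them add up to the barrier of 13.7 kcal/mol in electronic energy above the separated molecules at B3LYP-D3(BJ)/def2-SVP in the gas phase. For the question asked at the outset, the calculation arrives at a barrier in electronic energy with zero-point energy above the separated molecules at B3LYP-D3(BJ)/def2-TZVP//B3LYP-D3(BJ)/def2-SVP in the gas phase that comes to 18.1 kcal/mol. As to the height of the climb, the blind forecast of 26.0 kcal/mol for the barrier in electronic energy with zero-point energy above the separated molecules at B3LYP-D3(BJ)/def2-TZVP//B3LYP-D3(BJ)/def2-SVP in the gas phase lies 7.9 kcal/mol over the calculated value.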